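The bonds to be made and broken are read from this reaction: `CC(C)/[CH:8]=[S+:3]/[O-:5].Brc1ccc([C:9]#[CH:7])cc1>>CC(C)[C@H:8]1[S:3][O:5][C:9](c2ccc(Br)cc2)=[CH:7]1`. The step drawn here, read from left to right, is a 1,3-dipolar cycloaddition of a sulfine (a thiocarbonyl oxide) to an alkyne.

Two bonds have to be made: C8-C7 and O5-C9. No bond in the drawing is lost outright, so the remaining work lies in bond orders. C8-S3 drops to a single bond, and C7-C9 drops from a triple to a double bond. S3-O5 is drawn as a single bond on both sides of the arrow.

Take the sulfine, `CC(C)/[CH:8]=[S+:3]/[O-:5]`, as drawn. C8 carries one hydrogen and an isopropyl group and is double-bonded to S3. S3 holds a formal positive charge, and O5 holds a formal negative charge. The three atoms make a chain with carbon at one end, oxygen at the other and sulfur in the middle. The two ends, C8 and O5, are the atoms that take up the new bonds.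

The alkyne, `[CH:7]#[C:9]c1ccc(Br)cc1`, is a terminal one. C7 carries the hydrogen, and C9 carries a para-bromophenyl group. None of the bonds to the bromine or within the benzene ring changes. The pairing as drawn joins the isopropyl-bearing carbon C8 to the hydrogen-bearing carbon C7, and joins the oxygen O5 to the aryl-bearing carbon C9.

The product, `CC(C)[C@@H:8]1[CH:7]=[C:9](c2ccc(Br)cc2)[O:5][S:3]1`, holds a new five-membered ring of C8, S3, O5, C9 and C7. C8 is now a stereocentre, drawn with one configuration, and bears hydrogen, the isopropyl group, S3 and C7. The formal charges on S3 and O5 are gone, and C9 bears O5 and the aryl group.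

Both barriers count from the separated molecules, at B3LYP-D3(BJ)/def2-SVP in the gas phase, with geometries and harmonic frequencies of that level; in this class two molecules meet at the saddle point. Vibrations keep half a quantum each even at absolute zero: the zero-point energy; its change on the way to the saddle point goes into the barrier. 9.7 kcal/mol in electronic energy, 10.2 kcal/mol with zero-point energy: a correction of +0.5 kcal/mol. 615 reactions of the class are counted: their median correction is +1.0 kcal/mol, and four of five run from +0.7 kcal/mol to +1.3 kcal/mol. Adding 1.0 kcal/mol to the electronic barrier of each of these reactions gave the one with zero-point energy to within 0.3 kcal/mol in at least four cases in five: the margin to keep. 9.7 kcal/mol plus 1.0 kcal/mol makes 10.7 kcal/mol; computed: 10.2 kcal/mol; the gap, 0.5 kcal/mol, lies outside the margin. The def2-SVP basis is too small for the bonds of oxidised sulfur. With the geometries unchanged, a better level, ωB97M-V/def2-TZVP, gives this step an electronic barrier of 20.8 kcal/mol.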